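What exactly changes between the two sides of this step, and which atoms take part?

Begin with the drawing and with the groups that sit at its reacting atoms: `C1C[C:9](=[O+:1][O-:5])C1.Fc1cc(F)cc(C[OH:7])c1>>Fc1cc(F)cc(C[O:7][C:9]2([O:1][OH:5])CCC2)c1`.

As drawn, from left to right, this step is an addition of the O-H bond of a single water or alcohol molecule across a carbonyl oxide, computed in the gas phase.

The carbonyl oxide on the left is built on a ring of four carbon atoms. C9, the ring carbon that bears the oxygen chain, has a methylene group on each side. C9 carries a double bond to O1, which has a positive formal charge. O1 is joined to the terminal oxygen O5, which has a negative formal charge.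

The alcohol is the second molecule on the left. Its oxygen O7 holds H7 and a methylene group, and that methylene group links O7 to a benzene ring. The ring carries two fluorine atoms, each in a meta position to the methylene group.

The right side holds one molecule, and it has neutral oxygens at O1 and O5 as drawn. In it, C9 bears two oxygens, O7 and O1, besides its two ring neighbours. O7 now links C9 to the fluorinated benzyl group, and O1, O5 and H7 make up a hydroperoxy group on C9.

Two bonds are new on the product side. C9-O7 forms between the alcohol oxygen and the carbon of the carbonyl oxide, and O5-H7 forms at the terminal oxygen. O7-H7 breaks, and H7 passes from O7 to O5. C9-O1 drops to a single bond.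

All energies are electronic energies in the gas phase; the geometries come from B3LYP-D3(BJ)/def2-SVP and stay the same at both levels; a reaction energy is the difference between the separate, relaxed molecules of the two sides.

This step's reaction energy is -45.3 kcal/mol at B3LYP/def2-SVP and -52.2 kcal/mol at B3LYP-D3(BJ)/def2-SVP, a shift of -6.9 kcal/mol.

Over 124 counted steps of this class, the median shift is -4.9 kcal/mol, with eight of ten between -6.9 kcal/mol and -2.9 kcal/mol; this step, one of those counted, lies at the lower end of that span.

For a further step of this class, the class's rule gives that step's reaction energy at B3LYP-D3(BJ)/def2-SVP as the one at B3LYP/def2-SVP less 4.9 kcal/mol, with a margin of 2.0 kcal/mol (how far that span reaches from its median); such a margin covers the move from one level to the other and says nothing of the error left at the second.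

Applied to this step, the rule turns -45.3 kcal/mol into -50.2 kcal/mol (less 4.9 kcal/mol), against -52.2 kcal/mol at B3LYP-D3(BJ)/def2-SVP; the difference, 2.0 kcal/mol, is inside the margin; the rule aside, 6.9 kcal/mol separates the value at B3LYP/def2-SVP from the value at B3LYP-D3(BJ)/def2-SVP.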